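The question: what does the reaction `CO[C@@H:6]1[CH:5]=[C:2](c2ccncc2)[C:4]1=O>>CO/[CH:6]=[CH:5]/[C:2](c1ccncc1)=[C:4]=O` do to its four-membered ring, and how high is the barrier of that step?

C6 carries the methoxy group and one hydrogen, and it is the one stereocentre of the reactant. Its neighbour C5 carries one hydrogen and is joined by the ring double bond to C2. C2 carries the pyridyl group, bound through the ring carbon opposite the pyridine nitrogen. C4 is the carbonyl carbon, with its oxygen outside the ring, and it is bonded to both C2 and C6. The reactant is therefore a cyclobutenone: four ring carbons, one ketone, one carbon-carbon double bond, and a saturated carbon, C6, bound directly to the carbonyl carbon.

The product side shows an open chain with the same groups in place. The methoxy group stands on C6, the pyridyl group on C2 and the oxygen on C4, as before. The chain runs from the methoxy oxygen through C6, C5, C2 and C4 to the carbonyl oxygen. C4 now has double bonds to C2 and to its oxygen: the chain ends in a ketene. C5 and C6 now share a double bond, with the methoxy group and C2 trans across it as drawn.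

Setting the two drawings side by side gives the bond changes. The ring bond C4-C6 breaks. In the same step, C5-C6 rises to a double bond, C2-C5 drops to a single bond and C4-C2 rises to a double bond. One bond breaks, none forms between atoms that were apart, and the ring opens. The height of the path between the two drawings is the part that the structures leave open.

Each number in a solvent rests on single points at the gas-phase geometries, in electronic energy at B3LYP-D3(BJ)/def2-SVP, and is set against the gas phase; the barrier is counted from the minimum at the reactant end of the path; up to 0.5 kcal/mol counts as about the same. For the opening of the ring at C4-C6, the calculation finds a barrier of 20.6 kcal/mol in the gas phase. The conductor-like model raises the barrier by 0.3 kcal/mol in acetonitrile and raises it by 0.2 kcal/mol in toluene: both count as about the same as in the gas phase. SMD raises the barrier by 0.6 kcal/mol in acetonitrile and raises it by 0.5 kcal/mol in toluene: the second counts as about the same as in the gas phase. For each solvent the two continuum models, the conductor-like one and SMD, give barriers within 0.5 kcal/mol of each other. The pyridyl group and the methoxy group stay on C2 and C6 across the whole step. The charges are IAO charges. The labelled atoms are the ring carbons C2, C4, C5 and C6 as drawn, and the bonds that change at them are C4-C6, which breaks, and C4-C2, C5-C6 and C2-C5, which change their bond order. Signs aside, the labelled atoms bear about as much charge at the transition state as at the reactant end of the path. Take 100 steps computed alike whose labelled atoms bear about as much charge, signs aside, at the transition state: acetonitrile in the conductor-like model lowers the barrier in 51 of them, leaves it about the same in 33 and raises it in 16; this step is among the 33 with about the same barrier; in SMD acetonitrile raises this step's barrier.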